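The bonds to be made in `CC/[CH:1]=[N+:8](/C)[O-:9].C[C:4]([N+](=O)[O-])=[CH2:3]>>CC[C@H:1]1[N:8](C)[O:9][CH2:3][C@:4]1(C)[N+](=O)[O-]` are C1-C4 and O9-C3. Two bonds form, and each of them joins one partner to the other. The bonds to be given up are double bonds: C1-N8 drops to a single bond, and C4-C3 drops to a single bond. Each of these pairs of atoms stays joined, so nothing in the drawing comes apart.

What stands on the reacting atoms of the partner that holds N8? C1 carries an ethyl group and one hydrogen. N8 carries a methyl group and O9, and as drawn it bears a formal plus charge while O9 bears a formal minus charge. The atoms C1, N8 and O9 are joined in a row, and the two ends of that row, C1 and O9, are the atoms that take up new bonds.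

And on the other partner? C4 carries a methyl group and a nitro group, and C3 is a methylene end with two hydrogens. The new bonds pair C1 with C4 and O9 with C3, so the carbon with the nitro group goes to the carbon end of the row and the methylene end goes to the oxygen end.

What does the product look like as drawn? A ring of five atoms closes, running C1, N8, O9, C3, C4 and back to C1. N8 and O9 are neutral in it, with a single bond between them, and the nitro group stands unchanged on C4. C4 has no hydrogen, C1 keeps its one, and both are stereocentres as drawn.

What shape does the step take at its saddle point? The reacting atoms form a ring of five atoms there, and the transition state is endo.

How high is the barrier?

Each number in a solvent rests on single points at the gas-phase geometries, in electronic energy at B3LYP-D3(BJ)/def2-SVP, and is set against the gas phase; the barrier is counted from the complex of the two partners; up to 0.5 kcal/mol counts as about the same. For this saddle point the calculation gives a barrier of 13.9 kcal/mol in the gas phase.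

For acetonitrile, the conductor-like model lowers the barrier by 0.2 kcal/mol; SMD lowers it by 0.6 kcal/mol: the first counts as about the same as in the gas phase.

For toluene, the conductor-like model lowers the barrier by 0.1 kcal/mol; SMD lowers it by 0.1 kcal/mol: both count as about the same as in the gas phase.

In the conductor-like model the barrier comes out about the same in acetonitrile and in toluene: 0.1 kcal/mol apart.

By charge is meant the IAO charge. The labelled atoms are C1, N8 and O9 of one partner and C3 and C4 of the other as drawn; at them C1-C4 and O9-C3 form, C1-N8 and C4-C3 each drop to a single bond, and N8-O9 stays single as drawn. At the transition state the labelled atoms bear 0.43 e less charge, signs aside, than at the reactant end of the path. Take 100 steps computed alike whose labelled atoms bear over 0.10 e less charge, signs aside, at the transition state: acetonitrile in the conductor-like model lowers the barrier in 31 of them, leaves it about the same in 38 and raises it in 31; this step is among the 38 with about the same barrier; in SMD acetonitrile lowers this step's barrier.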